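`O=[C:1]=[CH:5]Br.Clc1ccccc1[CH:7]=[O:6]`

The bonds that have to be made are C5-C7 and C1-O6, and both can be read off the drawn reaction, `O=[C:1]=[CH:5]Br.Clc1ccccc1[CH:7]=[O:6]>>O=[C:1]1[C@H:5](Br)[C@H:7](c2ccccc2Cl)[O:6]1`. As drawn, from left to right, this step is a [2+2] cycloaddition of a ketene with a carbonyl compound to a beta-lactone. On the left stands bromoketene, `O=[C:1]=[CH:5]Br`, a ketene with one bromine and one hydrogen on its end carbon. Beside it stands ortho-chlorobenzaldehyde, `[O:6]=[CH:7]c1ccccc1Cl`, whose aldehyde group is the reacting part. On the right stands one molecule, `O=[C:1]1[O:6][C@@H:7](c2ccccc2Cl)[C@H:5]1Br`, built around a four-membered ring that holds three carbons and one oxygen. The new bond C5-C7 joins the bromine-bearing end of the ketene to the aldehyde carbon. The new bond C1-O6 joins the central ketene carbon to the aldehyde oxygen. No atom leaves in this step. The two double bonds that take part are C5-C1 of the ketene, which drops to a single bond, and C7-O6 of the aldehyde, which also drops to a single bond. In the product, C5 carries the bromine, and C7 carries the chlorinated benzene ring, with the chlorine on the ring carbon next to the one joined to C7. Both C5 and C7 are drawn as stereocentres on the right, each with a defined configuration, and neither is a stereocentre on the left. Each reaction energy is the difference between the separate, relaxed molecules of the two sides: what the product side has, less what the reactant side has; in this class two molecules become one; geometries, harmonic frequencies and energies are all computed at B3LYP-D3(BJ)/def2-SVP in the gas phase; each species counts as an ideal gas at 1 atm, 298.15 K. For this step the calculation gives a reaction energy of -34.1 kcal/mol in electronic energy and of -16.5 kcal/mol in free energy: its correction is +17.6 kcal/mol. +14.4 kcal/mol is the entropy term by itself: two freely moving molecules have become one, which trades translation and rotation for vibration; the rest of the correction, +3.2 kcal/mol, is zero-point energy and thermal enthalpy. For the 22,021 computed steps of whatever class in which two molecules become one, the largest with 28 non-hydrogen atoms, the corrections centre on a median of +18.1 kcal/mol, with four in five between +16.1 kcal/mol and +19.7 kcal/mol; for a step whose class is not counted, that gives: electronic reaction energy plus 18.1 kcal/mol, margin 2.0 kcal/mol. The margin is too narrow for some kinds of joining, though, whose correction is only about 15 kcal/mol. Within the class, over 383 counted steps, the correction has its median at +18.2 kcal/mol; +17.1 kcal/mol to +19.0 kcal/mol holds four of five; this step's own correction lies inside that range. To estimate the reaction energy in free energy of a further step of this class, add 18.2 kcal/mol to its electronic reaction energy and allow 1.1 kcal/mol (how far that range reaches from its median); the two margins come from how far the corrections scatter; the error of the level itself is in neither. On this step, by the count of molecules alone, -34.1 kcal/mol plus 18.1 kcal/mol gives -16.0 kcal/mol, 0.5 kcal/mol from the computed -16.5 kcal/mol: inside the count's margin of 2.0 kcal/mol. By the class's median, -34.1 kcal/mol plus 18.2 kcal/mol, the estimate for this step is -15.9 kcal/mol: a gap of 0.6 kcal/mol to the computed -16.5 kcal/mol, inside the class's margin of 1.1 kcal/mol; the nearer estimate is the coarser one.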